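`N/N=[C:5](\O)[CH:3](N)[C-:4]=[NH2+:8]`

As drawn, the reacting carbons of this step carry an amino group on C3, a hydroxyl group on C5 and a doubly bonded nitrogen, N8, on C4: `N/N=[C:5](\O)[CH:3](N)[C-:4]=[NH2+:8]>>N/N=[C:5](O)/[C:4]([NH2:8])=[CH:3]\N`. What changes in this step is this: a carbon-carbon bond forms, a carbon-carbon bond breaks, a carbon-carbon single bond becomes a double bond and a carbon-nitrogen double bond becomes a single bond; the class of this step holds steps that start from one molecule, taken from a public data set and computed anew, that share one pattern of such changes with it. The class takes in which changing bonds share an atom and leaves out all else in a structure; in size the members go up to 10 non-hydrogen atoms. The reactant is an open chain in which C3 stands between C5 and C4 and bears one hydrogen beside its amino group. C4 has no hydrogen and carries a formal negative charge, while N8, with two hydrogens, carries a formal positive charge; the molecule as a whole is neutral. Beside its hydroxyl group, C5 holds a double bond to a nitrogen that in turn bears an amino group. In the step, C5 with its substituents passes from C3 to C4: C5-C3 breaks and C5-C4 forms. C4-N8 drops to a single bond, and C4-C3 rises to a double bond. At the saddle point C3, C4 and C5 form a ring of three atoms, and N8 lies outside it. The product is drawn with uncharged atoms throughout: C4 now bears C5 and N8 as an amino group, and its new double bond leads to C3, which bears one hydrogen and its amino group. Gas phase, electronic energies, barriers from the minimum at the reactant end of the path; the geometries come from B3LYP-D3(BJ)/def2-SVP. +0.3 kcal/mol: by so much this step's barrier moves from B3LYP/def2-SVP, 31.2 kcal/mol, to B3LYP-D3(BJ)/def2-SVP, 31.5 kcal/mol. For that change the class's median is +0.2 kcal/mol over 137 steps computed alike; eight of ten lie between -0.4 kcal/mol and +0.6 kcal/mol; this step lies inside that span. In the median the class hardly moves, by +0.2 kcal/mol: what matters is the allowance; what carries over to a next step computed alike is the barrier at B3LYP/def2-SVP plus the class's median, with an allowance of 0.6 kcal/mol, as an estimate of the barrier at B3LYP-D3(BJ)/def2-SVP: the sum lay that near in eight of ten or more of the steps counted. With nothing added this step's barriers at B3LYP/def2-SVP and at B3LYP-D3(BJ)/def2-SVP lie 0.3 kcal/mol apart; with the median added the sum reads 31.4 kcal/mol and misses by 0.1 kcal/mol: within the allowance. The 137 steps counted include this step.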